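`c1cc(-n2[cH:3][c:6]([C:5]([N:4]([CH:8]([CH3:2])C)[CH3:1])=[O:7])c(=O)c3c2nccc3)cc(Br)c1`

At the nitrogen N4 sit a methyl group, C1, and an isopropyl group attached through C8, with C2 as one of its methyls; at the carbonyl carbon C5 sit O7 and the ring carbon C6, whose neighbours are the ring ketone carbon and the ring carbon C3. Here is the whole molecule: `c1cc(-n2[cH:3][c:6]([C:5]([N:4]([CH:8]([CH3:2])C)[CH3:1])=[O:7])c(=O)c3c2nccc3)cc(Br)c1`. The step is a rotation around the bond from carbon to nitrogen of a tertiary amide. We put a finger on C5-N4 and turn it, and the fused pair of rings, with its bromophenyl group on the ring nitrogen, stays on the acyl side. A neural network potential named OrbMol v2 gave energies and geometries.

A forecaster saw a note on the starting form, the drawing and the kind of step, and no number. The forecaster reasoned that turning C5-N4 would break the overlap between the nitrogen lone pair and the carbonyl. The crowded ring substituent on C5, flanked by the ring ketone and C3, seemed likely to twist well out of the amide plane, donate little to the carbonyl and compete only weakly with nitrogen, while the electron-poor ring might even strengthen the amide resonance slightly. Strain pulled the other way: the branched isopropyl group and the methyl group were crowded in the planar ground state, and a pyramidal nitrogen at the saddle point would release part of that crowding, bringing the barrier below that of a simple dimethyl amide. The gas phase also offered no polar surroundings to stabilise the ground state. For the end points, the forecaster judged that the branched group would prefer the side of the small oxygen O7, making the start the more stable form, with the cost of the final form softened by the ring's twist. At the transition state, the forecaster pictured C5-N4 as essentially a single bond to a pyramidal nitrogen, clearly stretched.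

Counting starts at the starting minimum, with gas-phase electronic energy, where nothing else is named. Turning C5-N4 costs us a climb of 16.2 kcal/mol in electronic energy to the saddle point. The path was followed from a single starting conformer. On the barrier in electronic energy the forecaster said 14.0 kcal/mol, which is 2.2 kcal/mol too low. We also write on the board 15.7 kcal/mol as the free energy of activation at 298 K and one atmosphere (low modes treated after Grimme) and 11.4 kcal/mol in electronic energy for the reverse step.

Now we compare the end points. Counted from the start, the final form is 4.8 kcal/mol higher in electronic energy. For the end minus the start in electronic energy the guess came to 1.0 kcal/mol, 3.8 kcal/mol too low. In free energy at 298 K, the end minus the start is 4.3 kcal/mol. C8 and C1 trade places: C8 is on the side of O7 in the starting form, C1 in the final form.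

Next we follow the atoms around the axis, beginning with the carbons on nitrogen. At the top of the barrier the dihedral angle O7-C5-N4-C8 comes to 69°; it is about 10° in the starting form and about 160° in the final form. In the starting form the dihedral angle O7-C5-N4-C1 is about -165°, at the top of the barrier -62°, in the final form about 0°. At the top of the barrier C8 and C1 straddle the carbonyl plane and lean toward O7. Then we go to the bond we are turning. At the top of the barrier C5-N4 stands at 1.43 Å; it is 1.35 Å in the starting form and 1.36 Å in the final form. The guess for the axis at the saddle point, 1.45 Å, was 0.02 Å too long. The sum of the three bond angles at N4 reads about 340° at the top of the barrier, against 359° in the starting form and 357° in the final form. C5-O7 passes from 1.23 Å through 1.21 Å at the top of the barrier to 1.22 Å.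

The neighbouring bonds join in as well. C8-N4 turns as well on the way, and at the top of the barrier the torsion angle C2-C8-N4-C1 comes to 59°; it is about 100° in the starting form and about 90° in the final form. A turn about C5-C6 comes with the motion: the tilt about C5-C6, counted from flat, goes from about 40° in the starting form to about 35° at the top of the barrier and to about 70° in the final form.

OrbMol v2 approximates ωB97M-V/def2-TZVPD. We keep that beside every figure on the board as we finish. Just one of the two paths over the top was computed.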